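`O=[N+]([O-])c1ccc(C[CH2:5][C:9](=O)[CH:2]=[N+:1]=[N-:4])cc1`

The question is how high the barrier of this step is, and what that number means. C2 carries the diazo group through N1, with N4 at its end, and C2 stands next to the carbonyl carbon C9. C9 also bears C5, the first carbon of a two-carbon chain that ends on a benzene ring, and the ring has a nitro group opposite the chain. The step as drawn is `O=[N+]([O-])c1ccc(C[CH2:5][C:9](=O)[CH:2]=[N+:1]=[N-:4])cc1>>[N:4]#[N:1].O=[N+]([O-])c1ccc(C[CH2:5][CH:2]=[C:9]=O)cc1`.

The step drawn here, read from left to right, is a Wolff rearrangement.

Three drawn bonds change: C2-N1 breaks, C5-C9 breaks and the new bond C5-C2 forms. C9-C2 rises to a double bond and N1-N4 to a triple bond, which leaves a ketene beside free dinitrogen.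

The forecaster reasoned that the loss of dinitrogen would be the main driving force. It argued that a primary alkyl chain would give the shift only modest electronic assistance. It thought the transition state should therefore lie somewhat higher than for a hydrogen or aryl shift. The forecaster expected a downhill step because a weak carbon-nitrogen bond would be traded for the triple bond of dinitrogen and a cumulated ketene.

What follows is electronic energy at ωB97M-V/def2-TZVP on geometries from B3LYP-D3(BJ)/def2-SVP in the gas phase wherever nothing else is named, with each barrier counted from the reactant at its lowest located minimum. The calculation gives a 34.9 kcal/mol barrier in electronic energy above the reactant at its lowest located minimum at ωB97M-V/def2-TZVP//B3LYP-D3(BJ)/def2-SVP in the gas phase. The blind forecast of 28.0 kcal/mol for the barrier in electronic energy above the reactant at its lowest located minimum at ωB97M-V/def2-TZVP//B3LYP-D3(BJ)/def2-SVP in the gas phase lies 6.9 kcal/mol under the calculated value.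

The starting point of the count is the next matter. The path's own end yields a 34.9 kcal/mol barrier in electronic energy above the minimum at the reactant end of the path at ωB97M-V/def2-TZVP//B3LYP-D3(BJ)/def2-SVP in the gas phase.

The level of theory comes after that, on unchanged geometries. The barrier in electronic energy above the reactant at its lowest located minimum in the gas phase, always with the saddle point and the minima on both sides as optimised at B3LYP-D3(BJ)/def2-SVP, comes to 44.2 kcal/mol at B3LYP-D3(BJ)/def2-SVP, 41.1 kcal/mol at B3LYP-D3(BJ)/6-31G(d), 38.8 kcal/mol at B3LYP-D3(BJ)/def2-TZVP, 49.3 kcal/mol at PBE0-D3(BJ)/def2-SVP and 34.9 kcal/mol at ωB97M-V/def2-TZVP. For the first alternative, set against B3LYP-D3(BJ)/def2-SVP, B3LYP-D3(BJ)/6-31G(d)//B3LYP-D3(BJ)/def2-SVP lowers the barrier, counted from the reactant at its lowest located minimum, by 3.1 kcal/mol, both in electronic energy in the gas phase. For the second, set against B3LYP-D3(BJ)/def2-SVP, B3LYP-D3(BJ)/def2-TZVP//B3LYP-D3(BJ)/def2-SVP lowers the barrier, counted from the reactant at its lowest located minimum, by 5.4 kcal/mol, both in electronic energy in the gas phase. For the third, set against B3LYP-D3(BJ)/def2-SVP, PBE0-D3(BJ)/def2-SVP//B3LYP-D3(BJ)/def2-SVP raises the barrier, counted from the reactant at its lowest located minimum, by 5.1 kcal/mol, both in electronic energy in the gas phase.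

Where the step leads is the last question. The path closes with a -33.3 kcal/mol reaction energy in electronic energy between the minima at the two ends of the path at ωB97M-V/def2-TZVP//B3LYP-D3(BJ)/def2-SVP in the gas phase. The calculation also reports a -23.5 kcal/mol reaction energy in electronic energy between the minima at the two ends of the path at B3LYP-D3(BJ)/def2-SVP in the gas phase. The products add a -31.7 kcal/mol reaction energy in electronic energy between the separate, relaxed molecules of the two sides at ωB97M-V/def2-TZVP//B3LYP-D3(BJ)/def2-SVP in the gas phase. As for the energy of the whole step, the blind forecast of -27.0 kcal/mol for the reaction energy in electronic energy between the separate, relaxed molecules of the two sides at ωB97M-V/def2-TZVP//B3LYP-D3(BJ)/def2-SVP in the gas phase lies 4.7 kcal/mol over the calculated value.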